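`CCO[C@@:8]1(C)[O:6][O:9][O:7][CH2:4]1`

An ethoxy group and a methyl group sit on C8, and C4 next to it is a methylene end with two hydrogens: `CCO[C@@:8]1(C)[O:6][O:9][O:7][CH2:4]1>>[O:7]=[CH2:4].CCO/[C:8](C)=[O+:6]/[O-:9]`. As drawn, from left to right, this step is a cycloreversion of a primary ozonide to a carbonyl oxide and a carbonyl compound. The reactant `CCO[C@:8]1(C)[CH2:4][O:7][O:9][O:6]1` is a five-membered ring of two carbons and three oxygens, with C8 bonded to C4 and to O6, and with O7 bonded to C4 at the end of the chain O6, O9, O7. C8 is a stereocentre, with four different neighbours. Two bonds break: C8-C4 and O9-O7. C4 and O7 make up the formaldehyde `[CH2:4]=[O:7]`, in which O7-C4 rises to a double bond. The other product is `CCO/[C:8](C)=[O+:6]/[O-:9]`: C8-O6 rises to a double bond, O6 carries the positive formal charge and the end atom O9 the negative one. The level is B3LYP-D3(BJ)/def2-SVP throughout, and the kind of energy is electronic; the geometries are those optimised in the gas phase, and a solvent model enters by single-point energies on them; every barrier is taken from the reactant at its lowest located minimum. The barrier of this step is 14.9 kcal/mol in the gas phase, 12.5 kcal/mol in a conductor-like polarizable continuum model of acetonitrile: the change of medium shifts the barrier by -2.4 kcal/mol. Looking at all 32 counted steps of this class, a median shift of -3.1 kcal/mol is found, and a span of -3.6 kcal/mol to -2.4 kcal/mol for eight of ten; this step belongs to those counted and lies at the upper edge of that span. Where a further step of this class comes in, the estimate of the barrier in the conductor-like model of acetonitrile is the value in the gas phase less 3.1 kcal/mol, in most cases within 0.7 kcal/mol (so far does the span reach from its median); such a margin leaves the continuum model's own error aside. On the present step 14.9 kcal/mol less 3.1 kcal/mol comes out at 11.8 kcal/mol, and the calculation in the conductor-like model of acetonitrile has 12.5 kcal/mol, so that 0.7 kcal/mol lies between the two, inside the margin; had nothing been taken off, 2.4 kcal/mol would lie between the two.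

How often such an estimate holds was counted on some computed cases of the class; for further cases it may hold less often.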